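`CCOC(=O)[C:6]1=[C:8](C)[C:9](=[O:3])[C:4](=[O:2])[O:5]1`

The reactant is a five-membered ring with one oxygen in it. C6 carries the ester group and is bonded to the ring oxygen O5. C8, joined to C6 by the ring double bond, carries a methyl group. C9 and C4 are neighbouring carbonyl carbons, C9 with O3 and C4 with O2, and C4 is also bonded to O5. The reaction as drawn is `CCOC(=O)[C:6]1=[C:8](C)[C:9](=[O:3])[C:4](=[O:2])[O:5]1>>CCOC(=O)[C:6]([C:8](C)=[C:9]=[O:3])=[O:5].[C-:4]#[O+:2]`.

As drawn, from left to right, this step is a loss of carbon monoxide from a furan-2,3-dione to an alpha-oxoketene.

Two bonds break: O5-C4 and C4-C9. C4 leaves with O2 as the small product, and the ring opens to a chain. O5-C6 rises to a double bond, C9-C8 rises to a double bond, C4-O2 rises to a triple bond, and C8-C6 drops to a single bond.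

One saddle point lies between these two ends. How high is it? What becomes of that height as the kind of energy changes? And from where is it counted?

Take the height itself. Unless something else is named, an energy here is an electronic energy at ωB97M-V/def2-TZVP on geometries from B3LYP-D3(BJ)/def2-SVP in the gas phase, and a barrier is counted from the reactant at its lowest located minimum. For this saddle point the calculation finds a barrier in electronic energy above the reactant at its lowest located minimum at ωB97M-V/def2-TZVP//B3LYP-D3(BJ)/def2-SVP in the gas phase that comes to 32.2 kcal/mol.

What happens to the height once the nuclei vibrate? The same saddle point then carries a barrier in electronic energy with zero-point energy above the reactant at its lowest located minimum at ωB97M-V/def2-TZVP//B3LYP-D3(BJ)/def2-SVP in the gas phase that comes to 29.5 kcal/mol.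

Enthalpy is the next kind of energy, and with it the step has a barrier in enthalpy above the reactant at its lowest located minimum at ωB97M-V/def2-TZVP//B3LYP-D3(BJ)/def2-SVP in the gas phase that comes to 30.2 kcal/mol.

Free energy comes next, and here the step shows a barrier in free energy (harmonic, 1 atm) above the reactant at its lowest located minimum at ωB97M-V/def2-TZVP//B3LYP-D3(BJ)/def2-SVP in the gas phase that comes to 28.4 kcal/mol.

How are the soft vibrations treated? The treatment of low modes after Grimme gives each vibration an entropy between that of a harmonic oscillator and that of a free rotor, closer to the rotor the softer the vibration, while zero-point energy and enthalpy stay harmonic. With this treatment the step has a barrier in free energy (low modes after Grimme, 1 atm) above the reactant at its lowest located minimum at ωB97M-V/def2-TZVP//B3LYP-D3(BJ)/def2-SVP in the gas phase that comes to 28.7 kcal/mol. Going from electronic energy to free energy (low modes after Grimme, 1 atm) at B3LYP-D3(BJ)/def2-SVP in the gas phase lowers the barrier, counted from the reactant at its lowest located minimum, by 3.5 kcal/mol.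

The standard state is the remaining choice of this kind. Harmonic vibrations on the other standard state yield a barrier in free energy (harmonic, 1 M) above the reactant at its lowest located minimum at ωB97M-V/def2-TZVP//B3LYP-D3(BJ)/def2-SVP in the gas phase that comes to 28.4 kcal/mol. The same standard state with the softened low modes yields a barrier in free energy (low modes after Grimme, 1 M) above the reactant at its lowest located minimum at ωB97M-V/def2-TZVP//B3LYP-D3(BJ)/def2-SVP in the gas phase that comes to 28.7 kcal/mol.

From where is the count made? The path has a minimum at its reactant end, and that minimum is a starting point of its own. Counted from it, the step has a barrier in electronic energy above the minimum at the reactant end of the path at ωB97M-V/def2-TZVP//B3LYP-D3(BJ)/def2-SVP in the gas phase that comes to 32.2 kcal/mol.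

Where does the step lead?

The step has a reaction energy of 15.6 kcal/mol in electronic energy between the minima at the two ends of the path at ωB97M-V/def2-TZVP//B3LYP-D3(BJ)/def2-SVP in the gas phase.

It also shows a reaction energy of 22.4 kcal/mol in electronic energy between the minima at the two ends of the path at B3LYP-D3(BJ)/def2-SVP in the gas phase.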